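`O=C(c1ccc([C:5]#[N+:7][S-:2])cc1)C(F)(F)F.[CH:4]#[CH:1]>>O=C(c1ccc(-[c:5]2[n:7][s:2][cH:1][cH:4]2)cc1)C(F)(F)F`

`COCc1ccc([C:5]#[N+:7][S-:2])cc1.[CH:4]#[CH:1]>>COCc1ccc(-[c:5]2[n:7][s:2][cH:1][cH:4]2)cc1`

The two reactions shown share their class: either one, taken from left to right as drawn, is a 1,3-dipolar cycloaddition of a nitrile sulfide to an alkyne.

The reacting end is the same in the trifluoroacetyl member and the methoxymethyl member. On each left-hand side stand two molecules. One is a benzene ring that carries the nitrile sulfide chain of C5, N7 and S2, with a triple bond between C5 and N7, a formal plus charge on N7 and a formal minus charge on S2. The other is acetylene, whose two carbons are C4 and C1. On each right-hand side stands one molecule, in which the benzene ring carries a new five-membered ring with no formal charges. The right-hand side has two bonds that the left-hand side lacks: C5-C4 forms and S2-C1 forms, and these close the ring. No bond is lost outright. C5-N7 and C4-C1, both drawn triple on the left, are ring bonds on the right. The one changed group is bonded to the benzene carbon para to the carbon that holds C5. In the trifluoroacetyl member it is a ketone carbonyl bearing a trifluoromethyl group; in the methoxymethyl member it is a methylene joined through oxygen to a methyl. On both sides of each reaction the group stands there, on no atom whose bonds change and next to none.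

The same structures, those optimised at B3LYP-D3(BJ)/def2-SVP, are used at both levels; a reaction energy is, for both members, the difference between the separate, relaxed molecules of the two sides, left-hand side subtracted from right-hand side; lower means further towards the negative; at 1.0 kcal/mol or less apart, two reaction energies are too close to call; what is compared throughout is the electronic reaction energy in the gas phase.

Taken at B3LYP-D3(BJ)/def2-SVP, the reaction energy is -83.9 kcal/mol in the trifluoroacetyl member's case and -82.2 kcal/mol in the methoxymethyl member's, so that the trifluoroacetyl member lies 1.7 kcal/mol lower.

At ωB97M-V/def2-TZVP, -90.7 kcal/mol is computed as the reaction energy of the trifluoroacetyl member, -88.0 kcal/mol as that of the methoxymethyl member; the difference comes to 2.7 kcal/mol, and the lower value belongs to the trifluoroacetyl member.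

Run the methoxymethyl member's reaction forwards and the trifluoroacetyl member's backwards, on paper: the energy of that exchange is the methoxymethyl member's reaction energy less the trifluoroacetyl member's.

The shifts from B3LYP-D3(BJ)/def2-SVP to ωB97M-V/def2-TZVP are -6.8 kcal/mol (the trifluoroacetyl member) and -5.8 kcal/mol (the methoxymethyl member): the difference goes from +1.7 kcal/mol to +2.7 kcal/mol, a change of 1.0 kcal/mol.

For this class the count runs over 363 pairs, which draw on 281 reactions: the median shift of a reaction energy is 6.6 kcal/mol in size, the median change of a difference 0.5 kcal/mol; eight in ten differences change by 1.1 kcal/mol or less; a lower member is named at B3LYP-D3(BJ)/def2-SVP in 186 pairs; at ωB97M-V/def2-TZVP that member stays lower in 164, gives way in 6, and the call is too close in 16; that count includes this pair.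

Looking ahead to the next pair of this class, the difference at ωB97M-V/def2-TZVP can be put equal to the one at B3LYP-D3(BJ)/def2-SVP, a rule that is off by 1.1 kcal/mol or less eight times out of ten; of the 186 ranked pairs the ranking survives in 164; for a single reaction energy the median shift is 6.6 kcal/mol, two times the difference's 0.5 kcal/mol or more; what is measured is the change of level, not the error of either level.

In this pair the difference changes by 1.0 kcal/mol, within the rule's 1.1 kcal/mol; and the trifluoroacetyl member keeps the lower reaction energy from B3LYP-D3(BJ)/def2-SVP to ωB97M-V/def2-TZVP.

How often such an estimate holds was counted on some computed cases of the class; for further cases it may hold less often.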